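`COC(=O)[C@]1(Br)C[C@H:8]2[CH:3]=[CH:6][C@@H:2]1[C:7](=O)[O:9]2`

How does this bicyclic compound lose carbon dioxide, and how high is the barrier on the way?

Start with the bonds. Two bonds have to break, C2-C7 and C8-O9, and the drawing shows no new bond between atoms that start apart. Here is the reaction as drawn, with labels on the reacting atoms: `COC(=O)[C@]1(Br)C[C@H:8]2[CH:3]=[CH:6][C@@H:2]1[C:7](=O)[O:9]2>>O=[C:7]=[O:9].COC(=O)[C@]1(Br)C[CH:8]=[CH:3][CH:6]=[CH:2]1`

As drawn, from left to right, this step is a retro-Diels-Alder loss of carbon dioxide from the bicyclic adduct of a 2-pyrone and an alkene.

Read the reactant first. C7 carries the carbonyl oxygen and is bonded to C2 and to O9, and O9 is bonded to C8, so a bridge of C7 and O9 spans C2 and C8. A further bridge runs from C2 through C6 and C3 to C8, with the double bond between C6 and C3. The remaining bridge holds two carbons: the one bearing the bromine and the ester group is bonded to C2, and a methylene group is bonded to C8.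

Now read the products. C7 and O9 leave as carbon dioxide, and O9-C7 rises to a double bond. In the ring left behind, C2-C6 rises to a double bond, C3-C8 rises to a double bond, and C6-C3 drops to a single bond. That ring is a six-membered carbon ring with two conjugated double bonds, and one of its carbons bears the bromine and the ester group.

To follow this along the path we need two conventions. For what comes, energies are given in electronic energy at B3LYP-D3(BJ)/def2-SVP in the gas phase, unless something else is named, and a barrier is counted from the minimum at the reactant end of the path. Likewise, the charges are IAO charges and the bond orders are of Wiberg's kind, in the IAO basis.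

Look at the two breaking bonds, C2-C7 and C8-O9: the point at 26% of the stretch of the path in which the bonds change has an electronic energy at B3LYP-D3(BJ)/def2-SVP in the gas phase of 21.9 kcal/mol above the minimum at the reactant end of the path, with 1.61 Å for C2-C7 (bond order 0.83), 1.92 Å for C8-O9 (0.60).

Where does the transition state lie? The transition state comes at 50% of the stretch of the path in which the bonds change. The climb to it comes out as a 30.1 kcal/mol barrier in electronic energy above the minimum at the reactant end of the path at B3LYP-D3(BJ)/def2-SVP in the gas phase. Beside that stands a 37.3 kcal/mol barrier in electronic energy above the minimum at the reactant end of the path at ωB97M-V/def2-TZVP//B3LYP-D3(BJ)/def2-SVP in the gas phase.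

How far have the two bonds changed at that saddle point? The two breaking bonds have made 53% of their change in bond order at the transition state, on average: by that measure (under 40% early, over 60% late) it is central; where it lies on the way, in per cent of the stretch, is another measure.

Do C2-C7 and C8-O9 change together or one after the other? Along the path C2-C7 lags behind C8-O9. In detail, C8-O9 is half changed at 38% of the stretch of the path in which the bonds change, and C2-C7 is half changed at 58% of that stretch. The path runs in one stage.

Now look at C2-C7 and C8-O9 once more: the point at 99% of the stretch of the path in which the bonds change has an electronic energy at B3LYP-D3(BJ)/def2-SVP in the gas phase of 7.6 kcal/mol above the minimum at the reactant end of the path, with 2.39 Å for C2-C7 (bond order 0.08), 2.52 Å for C8-O9 (0.02).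

The path goes on beyond the point at 99% of that stretch: the energy there is still 21.0 kcal/mol above the minimum at the product end of the path. For the step as a whole, the calculation gives a -13.4 kcal/mol reaction energy in electronic energy between the minima at the two ends of the path at B3LYP-D3(BJ)/def2-SVP in the gas phase.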